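`N[C:7](=O)/[C:5]([OH:6])=[CH:1]/O`

C7-C1 forms and C7-C5 breaks in the reaction `N[C:7](=O)/[C:5]([OH:6])=[CH:1]/O>>[H]/[O+:6]=[C-:5]\[CH:1](O)[C:7](N)=O`. The steps classed with this one are steps that start from one molecule, taken from a public data set and computed anew; they share one pattern of bonds with it: a carbon-carbon bond forms, a carbon-carbon bond breaks, a carbon-oxygen single bond becomes a double bond and a carbon-carbon double bond becomes a single bond. Membership goes by the changing bonds and by which of them share an atom, not by what else the molecule bears; the largest member has 10 non-hydrogen atoms.

What does the reactant carry at its reacting atoms? It is an open chain of three carbons, C7, C5 and C1. C7 is an amide carbon, with a doubly bonded oxygen and an amino group. C5 bears the hydroxyl oxygen O6, and it is joined to C7 by a single bond and to C1 by a double bond. C1 bears a hydroxyl group and one hydrogen.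

Where does the amide group go? It passes from C5 onto the neighbouring atom C1. C5-C1 drops to a single bond, and C5-O6 rises to a double bond.

What is new in the product? C1 now has four single bonds, to its hydroxyl group, its hydrogen, C5 and the amide carbon. C5 bears only C1 and O6, with a formal negative charge. O6 carries its hydrogen and a formal positive charge.

What shape do the reacting atoms take at the saddle point? Three of the four labelled atoms form a ring there, and the other labelled atom lies outside it.

Both barriers are electronic energies in the gas phase, counted from the minimum at the reactant end of the path, on geometries from B3LYP-D3(BJ)/def2-SVP. Between B3LYP-D3(BJ)/def2-SVP and ωB97M-V/def2-TZVP this step's barrier moves by -2.4 kcal/mol: from 69.0 kcal/mol to 66.6 kcal/mol. Among the 73 steps of its class computed alike the median move is -2.7 kcal/mol; between -4.4 kcal/mol and -0.3 kcal/mol lie eight of ten: this step lies inside that span. What to allow for on a next step of this class computed alike: 2.4 kcal/mol around the barrier at B3LYP-D3(BJ)/def2-SVP with the class's median added, as in eight of ten or more of these steps. Taken as it is, this step's barrier at B3LYP-D3(BJ)/def2-SVP misses the one at ωB97M-V/def2-TZVP by 2.4 kcal/mol; adding the median gives 66.3 kcal/mol and leaves 0.3 kcal/mol: within the allowance. The 73 steps counted include this step.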